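Start with what sits on the reacting carbons. The diene is the furan `CO[c:4]1[cH:5][cH:3]o[cH:6]1`. C4 carries a methoxy group, C5 carries only hydrogen, and C3 and C6 are the two ring carbons next to the ring oxygen. The other partner is the alkene `CO/[CH:9]=[CH:2]/C#N`, with a cyano group on C2 and a methoxy group on C9. Two new bonds are drawn: C3-C2 forms and C6-C9 forms. C3-C5 drops to a single bond, C4-C6 drops to a single bond and C2-C9 drops to a single bond, while C5-C4 rises to a double bond. The product `CO[C:4]1=[CH:5][C@@H:3]2O[C@H:6]1[C@H:9](OC)[C@H:2]2C#N` is a bicycle with the old ring oxygen as a one-atom bridge between C3 and C6. At the transition state the reacting atoms form a ring of six atoms, and the path treated here is the exo one.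

The forecaster reasoned that the methoxy group on the furan should push electron density into the diene and that the cyano group should pull it out of the alkene. It thought that this pairing would help the climb somewhat. The forecaster argued that the methoxy group on C9 would blunt the pull of the cyano group. It also expected the furan to be a reluctant diene, since the stabilisation of its ring would have to be given up on the way. For the reaction energy, the forecaster reasoned that turning two pi bonds into two sigma bonds should pay well, but that the lost ring stabilisation and the tight bicycle would take back part of the gain.

A word on bookkeeping comes next: barriers are counted from the separated molecules; unless something else is named they are given in electronic energy, in the gas phase, at ωB97M-V/def2-TZVP//B3LYP-D3(BJ)/def2-SVP. For this saddle point the calculation finds a barrier of 23.6 kcal/mol in electronic energy above the separated molecules at ωB97M-V/def2-TZVP//B3LYP-D3(BJ)/def2-SVP in the gas phase. The blind forecast of 24.0 kcal/mol for the barrier in electronic energy above the separated molecules at ωB97M-V/def2-TZVP//B3LYP-D3(BJ)/def2-SVP in the gas phase lies 0.4 kcal/mol over the calculated value and counts as a hit. The product side comes out with a reaction energy of -14.3 kcal/mol in electronic energy between the separate, relaxed molecules of the two sides at ωB97M-V/def2-TZVP//B3LYP-D3(BJ)/def2-SVP in the gas phase. On that energy balance, the blind forecast of -13.0 kcal/mol for the reaction energy in electronic energy between the separate, relaxed molecules of the two sides at ωB97M-V/def2-TZVP//B3LYP-D3(BJ)/def2-SVP in the gas phase lies 1.3 kcal/mol over the calculated value and counts as a hit.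

That one saddle point can carry several figures. With the geometries left untouched, the barrier in electronic energy above the separated molecules in the gas phase, always with the saddle point and the minima on both sides as optimised at B3LYP-D3(BJ)/def2-SVP, comes to 20.1 kcal/mol at B3LYP-D3(BJ)/def2-SVP, 24.6 kcal/mol at B3LYP-D3(BJ)/def2-TZVP, 21.1 kcal/mol at M06-2X/6-311+G(d,p) and 23.6 kcal/mol at ωB97M-V/def2-TZVP. For the basis set alone, set against B3LYP-D3(BJ)/def2-SVP, B3LYP-D3(BJ)/def2-TZVP//B3LYP-D3(BJ)/def2-SVP raises the barrier, counted from the separated molecules, by 4.5 kcal/mol, both in electronic energy in the gas phase. The surroundings come at the end. Going from the gas phase to a conductor-like polarizable continuum model of toluene at B3LYP-D3(BJ)/def2-SVP, in electronic energy, moves the barrier, counted from the separated molecules, by 0.2 kcal/mol, which counts as about the same. Going from the gas phase to the SMD (solvation model based on density) continuum model of toluene at B3LYP-D3(BJ)/def2-SVP, in electronic energy, moves the barrier, counted from the separated molecules, by 0.1 kcal/mol, which counts as about the same. For the second solvent, going from the gas phase to a conductor-like polarizable continuum model of acetonitrile at B3LYP-D3(BJ)/def2-SVP, in electronic energy, moves the barrier, counted from the separated molecules, by 0.2 kcal/mol, which counts as about the same. Going from the gas phase to the SMD (solvation model based on density) continuum model of acetonitrile at B3LYP-D3(BJ)/def2-SVP, in electronic energy, moves the barrier, counted from the separated molecules, by 0.5 kcal/mol, which counts as about the same.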